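One reactant, `C[C:4](C)=[S+:6][O-:7]`, has two methyl groups on C4, which is doubly bonded to S6, and S6 is singly bonded to O7; the formal positive charge stands on S6 and the formal negative charge on O7. The other reactant, `C[C:5]#[C:2]c1ccco1`, has C5 and C2 as the two carbons of its triple bond: C5 carries a methyl group, and C2 carries a furan ring, attached through the ring carbon next to the ring oxygen. The step as drawn joins these two molecules: `C[C:4](C)=[S+:6][O-:7].C[C:5]#[C:2]c1ccco1>>C[C:4]1(C)[S:6][O:7][C:5](C)=[C:2]1c1ccco1`. As drawn, from left to right, this step is a 1,3-dipolar cycloaddition of a sulfine (a thiocarbonyl oxide) to an alkyne. On the product side, C4-C2 is a new bond between the dimethyl carbon and the furan-bearing alkyne carbon, and O7-C5 is a new bond between the oxygen and the methyl-bearing alkyne carbon. These two new bonds join the ends of the three-atom unit C4, S6 and O7 to the two alkyne carbons. C2-C5 drops to a double bond, and C4-S6 drops to a single bond. S6 remains bonded to both C4 and O7 in the drawn product. That product has a ring of five atoms, in the sequence C4, S6, O7, C5, C2; C4 still carries both methyl groups, C5 its methyl group and C2 the furan ring. The product as drawn carries no formal charges.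

In what follows, the level is B3LYP-D3(BJ)/def2-SVP in the gas phase and the energies are given in electronic energy, unless something else is named; a barrier is counted from the complex of the two partners. For the changing bonds, the charges are IAO charges and the bond orders are of Wiberg's kind, in the IAO basis. The atoms to look at along the path are the two pairs C4 and C2, O7 and C5: at 25% of the stretch of the path in which the bonds change the electronic energy at B3LYP-D3(BJ)/def2-SVP in the gas phase is 22.1 kcal/mol above the complex of the two partners, with C4-C2 at 2.49 Å (bond order 0.15), O7-C5 at 2.18 Å (0.20). Where does the transition state lie? The transition state comes at 38% of the stretch of the path in which the bonds change. How high is the barrier there? The saddle point carries a 24.3 kcal/mol barrier in electronic energy above the complex of the two partners at B3LYP-D3(BJ)/def2-SVP in the gas phase. Beside it stands a 30.7 kcal/mol barrier in electronic energy above the complex of the two partners at ωB97M-V/def2-TZVP//B3LYP-D3(BJ)/def2-SVP in the gas phase. How far have the two forming bonds come at that point? The two forming bonds have made 31% of their change in bond order at the transition state, on average: by that measure (under 40% early, over 60% late) it is early; where it lies on the way, in per cent of the stretch, is another measure. The path runs in one stage. Turning again to C4 with C2 and O7 with C5, at 100% of the stretch of the path in which the bonds change the electronic energy at B3LYP-D3(BJ)/def2-SVP in the gas phase is 28.2 kcal/mol below the complex of the two partners, with C4-C2 at 1.63 Å (bond order 0.92), O7-C5 at 1.39 Å (1.03). The point at 100% of that stretch is not the path's end: its energy stands 19.8 kcal/mol above the minimum at the product end of the path. The calculation gives a -48.0 kcal/mol reaction energy in electronic energy between the minima at the two ends of the path at B3LYP-D3(BJ)/def2-SVP in the gas phase. Oxidised sulfur needs a larger basis than def2-SVP. With the geometries unchanged, a better level, ωB97M-V/def2-TZVP, gives this step a reaction energy of -41.4 kcal/mol.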